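How far along its path does the saddle point lie in `C[C@@H]1[C@@H](Sc2ccccc2)[C@@H:8]2[CH:3]=[N:5][C@H:2]1[N:1]=[N:6]2>>C[C@@H]1[C@@H](Sc2ccccc2)[CH:8]=[CH:3][N:5]=[CH:2]1.[N:6]#[N:1]`, and does this step go with its class?

Two bonds have to break, C8-N6 and N1-C2, and no bond between a new pair of atoms has to be made. These two bonds tie the N6-N1 unit to the rest of the molecule: N6 is bonded to C8, N1 is bonded to C2, and N6 and N1 are joined to each other by a double bond as drawn. Cut both, and that unit leaves as `N#N`. The starting molecule is `C[C@H]1[C@H]2N=C[C@H](N=N2)[C@@H]1Sc1ccccc1`, and what stays behind is `C[C@H]1C=NC=C[C@@H]1Sc1ccccc1`.

As drawn, from left to right, this step is a retro-Diels-Alder loss of dinitrogen from the bicyclic adduct of an azine and an alkene.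

Let us read the reactant atom by atom. C8 and C2 are the two bridgeheads of the bicycle, and each carries one hydrogen. Three bridges of two atoms each run between them. One is the pair N6 and N1, the bridge that departs. Another is the pair C3 and N5, joined by a double bond as drawn, with C3 bonded to C8 and N5 bonded to C2. The remaining bridge is a pair of saturated carbons that bear no labels. The one bonded to C8 carries a phenylthio group, attached through its sulfur atom, and the one bonded to C2 carries a methyl group. Each of these two carbons also has one hydrogen.

Now compare the two drawings. C8-N6 is lost and N1-C2 is lost. N6-N1 rises to a triple bond. C8-C3 rises to a double bond, C2-N5 rises to a double bond, and N5-C3 drops to a single bond.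

The product is a single ring of six atoms, five carbons and one nitrogen. Going round it, C8 is doubly bonded to C3, C3 singly to N5, and N5 doubly to C2. The phenylthio group and the methyl group stay on their own carbons, and no bond of theirs changes in the drawing.

So the two breaking bonds stand in different surroundings as drawn. C8 has C3 and the carbon with the phenylthio group as neighbours, while C2 has N5 and the carbon with the methyl group.

A bond's progress is the share made of its change in Wiberg bond order from end to end of the path; the energies, electronic, in the gas phase, at B3LYP-D3(BJ)/def2-SVP, count from the minimum at the reactant end of the path. 7.1 kcal/mol is the barrier, -35.4 kcal/mol the reaction energy. The saddle point in numbers: C8-N6 1.87 Å (bond order 0.55) and N1-C2 1.78 Å (bond order 0.60). 38%: so far, on the mean, the two breaking bonds have come at the saddle point; over 376 steps of the class, computed alike, the median is 39%, and the middle eight tenths run from 36% to 42%: this step lies inside that span. Up to a reaction energy of -35.3 kcal/mol, their median, these steps make up the more downhill half, with saddle points at a median of 38%; the other half at 39%: within a point of each other: in this class the two halves do not part; this step is of the more downhill half. The 167 classes computed alike, cut in three by their median reaction energies: in the most downhill third (-107.9 kcal/mol to -35.0 kcal/mol) the classes' saddle points lie at a median of 26%, in the middle third at 39%, in the third at the uphill end (-7.8 kcal/mol to +38.4 kcal/mol) at 51%; this step's class, at -35.3 kcal/mol, is of the first third; for related steps textbooks know this direction, the more downhill the earlier the saddle point, as the Hammond postulate. On a next step of this step's class allow for 3 points to either side of the class's median: eight of ten or more of its steps lie within that.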